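Two cyano groups stand in this drawing, one on each reactant, at or beside the atoms that react: `N#C[C:8]1=[CH:3]C[CH:5]=[CH:2]1.N#C[C:9]#[CH:1]>>N#C[C:8]1=[CH:2][C@H:5]2C[C@@H:3]1[C:9](C#N)=[CH:1]2`. The step drawn here, read from left to right, is a Diels-Alder reaction with an alkyne as the dienophile. The left side holds two molecules. One is a cyclopentadiene: a five-membered carbon ring with double bonds between C3 and C8 and between C2 and C5, a methylene carbon joining C3 to C5, and a cyano group on C8. C3 and C5 are the ends of the diene, and each carries one hydrogen. The other molecule is cyanoacetylene, with a carbon-carbon triple bond between C1 and C9, a hydrogen on C1 and a cyano group on C9. The right side holds one bicyclic molecule, `N#C[C:9]1=[CH:1][C@H:5]2[CH:2]=[C:8](C#N)[C@@H:3]1C2`. Two bonds are new: C3-C9 forms and C5-C1 forms. C3 and C5 are the bridgeheads of the product, linked by the methylene carbon and by two two-carbon bridges. C8-C2 rises to a double bond, C3-C8 drops to a single bond, C2-C5 drops to a single bond, and C9-C1 drops to a double bond. Bridgehead C3 has C8 and C9 as neighbours, and each of these carries a cyano group, while the neighbours of C5, C2 and C1, each carry a hydrogen. One set of geometries, optimised at B3LYP-D3(BJ)/def2-SVP, serves both levels; the comparison is of electronic energies in the gas phase; each reaction energy is taken between the separate, relaxed molecules of the two sides. At M06-2X/def2-TZVP this step's reaction energy is -35.3 kcal/mol; at ωB97M-V/def2-TZVP it is -39.2 kcal/mol: a shift of -3.9 kcal/mol. For this class (121 counted steps), the shift has its median at -4.1 kcal/mol; -5.1 kcal/mol to -3.3 kcal/mol holds eight of ten; this step, one of those counted, lies inside that span. As to a further step of the class, the reaction energy at ωB97M-V/def2-TZVP is estimated as the one at M06-2X/def2-TZVP less 4.1 kcal/mol; 1.0 kcal/mol is the margin, that span's farthest reach from its median; that margin is on the change of level alone. Applied to this step, the rule turns -35.3 kcal/mol into -39.4 kcal/mol (less 4.1 kcal/mol); the value computed at ωB97M-V/def2-TZVP is -39.2 kcal/mol; the two values lie 0.2 kcal/mol apart, inside the margin.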